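Note to self, starting at the reactant end of the path, with every bond still as drawn: `CC[N+:3](=[CH2:2])[O-:5].c1cc(C[C:7]#[CH:9])co1>>CC[N:3]1[CH2:2][CH:9]=[C:7](Cc2ccoc2)[O:5]1`.

The left side holds two molecules. In the nitrone, N3 carries the ethyl group and the formal plus charge. N3 is double-bonded to the methylene carbon C2 and single-bonded to O5, which carries the formal minus charge. In the alkyne, C9 is the terminal carbon with its one hydrogen. C7 is the inner carbon, triple-bonded to C9 and joined through a methylene link to a furan ring. The furan ring has no labelled atoms and looks the same on both sides of the arrow.

The step drawn here, read from left to right, is a 1,3-dipolar cycloaddition of a nitrone to an alkyne.

Now read the right side against the left. Two bonds form: C2-C9 and O5-C7. They close a five-membered ring made of N3, C2, C9, C7 and O5. C2-N3 drops to a single bond. C9-C7 drops to a double bond, and that double bond sits inside the new ring. The ethyl group stays on N3, and the methylene link to the furan stays on C7. So the terminal carbon C9 pairs with the methylene carbon C2, and the substituted carbon C7 pairs with O5. The formal charges are gone on the right side: N3 has three single bonds, to the ethyl group, C2 and O5, and O5 sits between N3 and C7.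

That is all the drawing gives, and the rest comes from the calculation. What follows is electronic energy at B3LYP-D3(BJ)/def2-SVP in the gas phase wherever nothing else is named, with each barrier counted from the complex of the two partners. The charges are IAO charges and the bond orders are of Wiberg's kind, in the IAO basis. The path runs in one stage.

Where on the path does the transition state lie? 39% of the stretch of the path in which the bonds change lies before the transition state. The pairs to watch at that place are C2 with C9 and O5 with C7. 39% of the way along the stretch of the path in which the bonds change the electronic energy at B3LYP-D3(BJ)/def2-SVP in the gas phase lies 15.5 kcal/mol above the complex of the two partners; C2-C9 measures 2.15 Å (bond order 0.37), O5-C7 measures 2.17 Å (0.28).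

How high is that barrier? The calculation gives a barrier in electronic energy above the complex of the two partners at B3LYP-D3(BJ)/def2-SVP in the gas phase that comes to 15.5 kcal/mol, and right beside it stands a barrier in electronic energy above the complex of the two partners at ωB97M-V/def2-TZVP//B3LYP-D3(BJ)/def2-SVP in the gas phase that comes to 18.6 kcal/mol.

Is this transition state early or late? Early or late is judged here by the bond orders: on average the two forming bonds have come 31% of their way at the transition state (early under 40%, late over 60%), which makes it early; the place on the way, in per cent of the stretch, is a second measure.

On the far side of the saddle point, keep looking at the same four atoms: C2, C9, O5 and C7. 75% of the way along the stretch of the path in which the bonds change the electronic energy at B3LYP-D3(BJ)/def2-SVP in the gas phase lies 9.0 kcal/mol below the complex of the two partners; C2-C9 measures 1.69 Å (bond order 0.88), O5-C7 measures 1.78 Å (0.72). The path goes on beyond the point at 75% of that stretch: the energy there is still 33.9 kcal/mol above the minimum at the product end of the path. For the whole step the calculation finds a reaction energy in electronic energy between the minima at the two ends of the path at B3LYP-D3(BJ)/def2-SVP in the gas phase that comes to -42.9 kcal/mol.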